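`CC(C)/[N:1]=[CH:6]/[O:2][C:8](C)=O>>CC(C)[N:1]([C:8](C)=O)[CH:6]=[O:2]`

`C[C:8](=O)[O:2]/[CH:6]=[N:1]/c1ccc(Br)cc1>>C[C:8](=O)[N:1](c1ccc(Br)cc1)[CH:6]=[O:2]`

Taken from left to right as drawn, the one reaction is a Mumm rearrangement and so is the other.

Common to the isopropyl member and the 4-bromophenyl member is a reacting chain of four labelled atoms: N1, C6, O2 and C8. On the left-hand side of each reaction, N1 is doubly bonded to C6, C6 carries one hydrogen and is singly bonded to O2, and O2 holds an acetyl group through C8. On the right-hand side of each reaction, N1 bears that acetyl group and a formyl group, whose carbon is C6 and whose oxygen is O2. The new bond on the right-hand side is N1-C8, which forms, and O2-C8 breaks. C6-O2 rises to a double bond, and C6-N1 drops to a single bond. The one group that is changed is the substituent on N1: an isopropyl group in the isopropyl member, attached through the carbon that bears the two methyl groups, and a 4-bromophenyl group in the 4-bromophenyl member, attached through a ring carbon, with bromine para to that carbon. On both sides this group sits on N1 itself, an atom whose bonds change. On the left-hand side it stands next to C6; on the right-hand side it stands next to both C6 and C8. The remaining ring atoms and the bromine lie further off.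

Which member has the lower, that is the more negative, reaction energy is said only for differences above 1.0 kcal/mol; the same structures, those optimised in the gas phase, are used in both media; a reaction energy is, for both members, the difference between the reactant and the product, each at its lowest located minimum, left-hand side subtracted from right-hand side; the reaction energies compared are electronic ones, from the single level B3LYP-D3(BJ)/def2-SVP. In the gas phase the reaction energy of the isopropyl member is -16.6 kcal/mol and that of the 4-bromophenyl member -13.1 kcal/mol; the isopropyl member's reaction energy is the lower of the two, by 3.5 kcal/mol. In a conductor-like polarizable continuum model of toluene, -17.0 kcal/mol is computed as the reaction energy of the isopropyl member, -14.0 kcal/mol as that of the 4-bromophenyl member: the isopropyl member is lower in reaction energy by 3.0 kcal/mol. On paper, the 4-bromophenyl member's reaction forwards and the isopropyl member's backwards add up to an exchange, whose energy is the 4-bromophenyl member's reaction energy less the isopropyl member's. Putting the conductor-like model of toluene in place of the gas phase shifts the isopropyl member's reaction energy by -0.4 kcal/mol and the 4-bromophenyl member's by -0.9 kcal/mol: the difference goes from +3.5 kcal/mol to +3.0 kcal/mol, a change of 0.5 kcal/mol. Within the class (136 counted pairs from 109 reactions), the median shift of a reaction energy is 0.5 kcal/mol in size, the median change of a difference 0.3 kcal/mol; eight in ten differences change by 0.6 kcal/mol or less; a lower member can be named in the gas phase in 96 pairs: in the conductor-like model of toluene the same member is lower in 93, the other in none, and the call is too close in 3; that count includes this pair. If a further pair from the class is to be judged, carry the difference in the gas phase over unchanged; eight times out of ten the difference in the conductor-like model of toluene lies within 0.6 kcal/mol of that; the ranking is kept in 93 of 96 ranked pairs; single reaction energies are shifted more, but less than twice as much: 0.5 kcal/mol against 0.3 kcal/mol in the median; the accuracy of the continuum model is not what these counts test. Carried over unchanged, this pair's difference would be off by 0.5 kcal/mol, within the 0.6 kcal/mol allowed; the ranking is the same both times: the isopropyl member lies lower in the gas phase and in the conductor-like model of toluene.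

How often such an estimate holds was counted on some computed cases of the class; for further cases it may hold less often.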